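`CC(C)(C)[C:3]#[N+:2][CH2-:9].CO[C:1]#[CH:5]`

A tert-butyl group sits on C3 of `CC(C)(C)[C:3]#[N+:2][CH2-:9]`. C3 is joined to N2, which bears a formal positive charge, and N2 is joined to the methylene end C9, which bears a formal negative charge. In `CO[C:1]#[CH:5]` a methoxy group sits on C1, and C5, the other carbon of the triple bond, carries one hydrogen. The step as drawn is `CC(C)(C)[C:3]#[N+:2][CH2-:9].CO[C:1]#[CH:5]>>CO[C:1]1=[CH:5][C:3](C(C)(C)C)=[N:2][CH2:9]1`.

The step drawn here, read from left to right, is a 1,3-dipolar cycloaddition of a nitrile ylide to an alkyne.

What must change between the two sides? The bonds C3-C5 and C9-C1 form. The product has a ring of five atoms, made up of C1, C5, C3, N2 and C9. The methoxy group stays on C1, the tert-butyl group stays on C3, the C3-N2 triple bond drops to a double bond, and a double bond now joins C1 and C5.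

Where does the calculation stand? The saddle point and the minima on both sides were optimised at B3LYP-D3(BJ)/def2-SVP. The levels M06-2X/def2-TZVP and ωB97X-D/def2-TZVP are single points on those geometries. Three questions are open. How high is the barrier at each level? What separates the two sides at each level? How far does each single-point barrier stand from that of the geometry's own level?

Take the barrier. Unless the sentence names something else, read every energy as electronic energy at B3LYP-D3(BJ)/def2-SVP in the gas phase and every barrier as measured from the separated molecules. The starting figure for this saddle point is a barrier of 5.5 kcal/mol in electronic energy above the separated molecules at B3LYP-D3(BJ)/def2-SVP in the gas phase. The next calculation gives a barrier of 8.2 kcal/mol in electronic energy above the separated molecules at M06-2X/def2-TZVP//B3LYP-D3(BJ)/def2-SVP in the gas phase. Then comes a barrier of 9.1 kcal/mol in electronic energy above the separated molecules at ωB97X-D/def2-TZVP//B3LYP-D3(BJ)/def2-SVP in the gas phase.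

Now the two sides of the step, the separate reactants and the ring. Here the starting figure is a reaction energy of -104.5 kcal/mol in electronic energy between the separate, relaxed molecules of the two sides at B3LYP-D3(BJ)/def2-SVP in the gas phase. Next stands a reaction energy of -103.3 kcal/mol in electronic energy between the separate, relaxed molecules of the two sides at M06-2X/def2-TZVP//B3LYP-D3(BJ)/def2-SVP in the gas phase. Then comes a reaction energy of -107.5 kcal/mol in electronic energy between the separate, relaxed molecules of the two sides at ωB97X-D/def2-TZVP//B3LYP-D3(BJ)/def2-SVP in the gas phase.

That leaves the distance between the barriers, taken in the same order. Set against B3LYP-D3(BJ)/def2-SVP, M06-2X/def2-TZVP//B3LYP-D3(BJ)/def2-SVP raises the barrier, counted from the separated molecules, by 2.7 kcal/mol; both barriers are in electronic energy in the gas phase. For the remaining level, set against B3LYP-D3(BJ)/def2-SVP, ωB97X-D/def2-TZVP//B3LYP-D3(BJ)/def2-SVP raises the barrier, counted from the separated molecules, by 3.6 kcal/mol; both barriers are in electronic energy in the gas phase.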